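`O=[N+]([O-])c1ccc([C:9]2=[CH:1][CH2:3][CH:11]=[CH:10][CH2:5]2)cc1`

The drawn structures carry one substituent on the reacting ring, a para-nitrophenyl group on C9: `O=[N+]([O-])c1ccc([C:9]2=[CH:1][CH2:3][CH:11]=[CH:10][CH2:5]2)cc1>>O=[N+]([O-])c1ccc(-[c:9]2[cH:1][cH:3][cH:11][cH:10][cH:5]2)cc1.[H][H]`. As drawn, from left to right, this step is a loss of dihydrogen from a cyclohexa-1,4-diene to an arene. The reactant holds two rings joined by a single bond. The ring that reacts is a six-membered carbocycle that runs C9, C1, C3, C11, C10, C5 and back to C9. Its two double bonds are C1-C9 and C10-C11. C3 and C5 are its two methylene carbons, and two ring atoms separate them on either side. C5 is bonded to C9 and C10, so one reacting carbon stands directly next to the aryl-bearing atom. C3 is bonded to C1 and C11, each of which bears one hydrogen, as does C10. The other ring is a benzene ring, attached to C9 and carrying the nitro group at the para position; the nitrogen of that group has a formal positive charge and one of its oxygens a formal negative charge. No atom of the benzene ring or the nitro group belongs to a bond that changes. Two bonds break, H3-C3 and C5-H5, one at each methylene carbon, and one bond forms, H3-H5, which makes the dihydrogen `[H][H]`. Within the ring, the drawn single bonds C3-C1, C3-C11, C9-C5 and C5-C10 gain double-bond character, and the drawn double bonds C1-C9 and C10-C11 give up part of theirs. The product `O=[N+]([O-])c1ccc(-[c:9]2[cH:1][cH:3][cH:11][cH:10][cH:5]2)cc1` has a new benzene ring, still joined through C9 to the nitro-bearing ring, and C3 and C5 now each bear one hydrogen. Geometries from B3LYP-D3(BJ)/def2-SVP; on them electronic energies in the gas phase, barriers from the reactant at its lowest located minimum. This step's barrier is 50.3 kcal/mol at M06-2X/def2-TZVP and 49.5 kcal/mol at ωB97M-V/def2-TZVP: it moves by -0.8 kcal/mol. The 73 steps of its class computed alike show -0.7 kcal/mol in the median for that change, eight of ten between -0.9 kcal/mol and -0.4 kcal/mol: this step lies inside that span. For a next step of this class computed alike: add the class's median to the barrier at M06-2X/def2-TZVP and allow for 0.3 kcal/mol: in eight of ten or more of these steps the sum lay that near the barrier at ωB97M-V/def2-TZVP. For this step the sum is 49.6 kcal/mol and the barrier at ωB97M-V/def2-TZVP 49.5 kcal/mol: 0.1 kcal/mol apart, within the allowance; taken as it is, the barrier at M06-2X/def2-TZVP misses that at ωB97M-V/def2-TZVP by 0.8 kcal/mol; this step is one of the 73 steps counted.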